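Notes to self on the trimethylsilyl diazomethane plus cyclopropene fork.

Start from the drawings. The dipole is `C[Si](C)(C)[CH:4]=[N+:1]=[N-:7]`: C4 bears one hydrogen and the trimethylsilyl group, N1 is the central nitrogen with the formal positive charge, N7 is the terminal nitrogen with the formal negative charge. The partner is `C1[CH:6]=[CH:2]1`, a three-membered ring in which C6 and C2 share the double bond and are both tied to the one methylene carbon. Each of C6 and C2 carries a single hydrogen, and nothing else hangs on the ring.

What has to happen: C4-C6 forms and N7-C2 forms. That closes a new ring through C4, N1, N7, C2 and C6, fused to the three-membered ring along C6-C2. In the drawn product C6-C2 drops to a single bond and C4-N1 drops to a single bond, while N1 and N7 end up joined by a double bond. The reacting atoms make a ring of five atoms at the transition state in both cases.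

Where is the fork? Both paths make the same two bonds. They differ only in the configuration at C2 and C6 relative to C4. Path 1 ends at `C[Si](C)(C)[C@@H:4]1[N:1]=[N:7][C@@H:2]2C[C@H:6]12`, path 2 at `C[Si](C)(C)[C@@H:4]1[N:1]=[N:7][C@H:2]2C[C@H:6]21`. So the question is only where the silyl group on C4 ends up relative to the methylene bridge.

A blind forecast from the structures alone went like this. The forecaster reasoned that the electronic side of both approaches should be alike, since the same bonds form in both. The forecaster pictured path 1 as the one that would bring the silyl group toward the methylene hydrogens of the small ring. Path 2 was expected to put only the hydrogen on C4 into that spot. The forecaster expected that path 2 would therefore have the lower barrier.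

Convention for the energies: barriers are counted from the separated molecules; unless something else is named they are given in electronic energy, in the gas phase, at ωB97M-V/def2-TZVP//B3LYP-D3(BJ)/def2-SVP. On the barriers, the blind forecast that path 2 would have the lower barrier does not hold: the barrier in electronic energy above the separated molecules at ωB97M-V/def2-TZVP//B3LYP-D3(BJ)/def2-SVP in the gas phase on path 1, 11.5 kcal/mol, and that on path 2, 10.9 kcal/mol, are about the same.

For the gap itself, the barrier in electronic energy above the separated molecules at ωB97M-V/def2-TZVP//B3LYP-D3(BJ)/def2-SVP in the gas phase of path 2 and that of path 1 lie 0.6 kcal/mol apart, which counts as about the same. As to a ranking, path 2 and path 1 lie too close to name a winner.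

Next, what do the two saddle points look like? For the terms used: charges are IAO charges and bond orders are Wiberg bond orders in the IAO basis, at B3LYP-D3(BJ)/def2-SVP. On position along the path, the transition state is early in both paths. Setting the geometries and charges side by side, the two paths are about the same in the C4-C6 distance, the N7-C2 distance, the charge on C4, the charge on N7, the charge on C6 and the charge on C2, all at the transition state.

Product side next: the reaction energy in electronic energy between the separate, relaxed molecules of the two sides at ωB97M-V/def2-TZVP//B3LYP-D3(BJ)/def2-SVP in the gas phase on path 1, -58.1 kcal/mol, and that on path 2, -58.6 kcal/mol, are about the same.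

Finally a look at the geometry's own level: the barrier in electronic energy above the separated molecules at B3LYP-D3(BJ)/def2-SVP in the gas phase on path 1, 7.3 kcal/mol, and that on path 2, 7.0 kcal/mol, are about the same.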